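Exam question: for the step `[H]/[N:2]=[CH:4]/C.C[CH2:1][C:8](O)(O)[OH:7]>>O[C:8](O)=[O:7].C[CH:4]([NH2:2])[CH2:1]C`, what barrier and what reaction energy does each available level of theory give on structures optimised at a single level?

Answer: Two bonds have to form, C4-C1 and N2-H7, and two have to break, C1-C8 and H7-O7. C8-O7 rises to a double bond, and C4-N2 drops to a single bond. H7 is on O7 in `C[CH2:1][C:8](O)(O)[OH:7]` and on N2 in `C[CH2:1][CH:4](C)[NH2:2]`. C1 is bonded to C8 in the reactant and to C4 in the product, where C4 carries N2, a methyl group and C1. The other product, `[O:7]=[C:8](O)O`, keeps C8 with its three oxygens. All these changes belong to the same step, and at the saddle point the reacting atoms C1, C8, O7, H7, N2 and C4 form a ring of six atoms.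

The saddle point and the minima on both sides were optimised at B3LYP-D3(BJ)/def2-SVP in the gas phase, and every other level here is a single point on those structures. How high does the saddle point stand, and what reaction energy goes with it? What follows is electronic energy at B3LYP-D3(BJ)/def2-SVP in the gas phase wherever nothing else is named, with each barrier counted from the separated molecules. The calculation finds a barrier in electronic energy above the separated molecules at B3LYP-D3(BJ)/def2-SVP in the gas phase that comes to 49.6 kcal/mol. The step as a whole has a -26.0 kcal/mol reaction energy in electronic energy between the separate, relaxed molecules of the two sides at B3LYP-D3(BJ)/def2-SVP in the gas phase.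

What do the single points give? The first of them has a barrier in electronic energy above the separated molecules at B3LYP/def2-SVP//B3LYP-D3(BJ)/def2-SVP in the gas phase that comes to 57.6 kcal/mol. The two sides of the step are separated by a -25.6 kcal/mol reaction energy in electronic energy between the separate, relaxed molecules of the two sides at B3LYP/def2-SVP//B3LYP-D3(BJ)/def2-SVP in the gas phase. What does the dispersion term do to the barrier? At B3LYP-D3(BJ)/def2-SVP, in electronic energy, the D3(BJ) dispersion term lowers the barrier, counted from the separated molecules, by 7.9 kcal/mol.

What does the remaining single point give on the same structures? For the saddle point it yields a barrier in electronic energy above the separated molecules at M06-2X/def2-TZVP//B3LYP-D3(BJ)/def2-SVP in the gas phase that comes to 61.0 kcal/mol. For the step as a whole it yields a -23.1 kcal/mol reaction energy in electronic energy between the separate, relaxed molecules of the two sides at M06-2X/def2-TZVP//B3LYP-D3(BJ)/def2-SVP in the gas phase. How large is the shift against the level of the optimisation? Going from B3LYP-D3(BJ)/def2-SVP to M06-2X/def2-TZVP//B3LYP-D3(BJ)/def2-SVP, in electronic energy in the gas phase, raises the barrier, counted from the separated molecules, by 11.4 kcal/mol.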